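One step at a time. I start at the reactant end, with the two molecules and the reaction as drawn: `C[C:8](C)=[S+:6][O-:1].C[C:7]#[C:5]C=O>>C[C:8]1(C)[S:6][O:1][C:7](C)=[C:5]1C=O`. The step drawn here, read from left to right, is a 1,3-dipolar cycloaddition of a sulfine (a thiocarbonyl oxide) to an alkyne.

I read the left side. C8 carries two methyl groups and a double bond to S6. S6 carries a formal positive charge. O1 is bonded to S6 and carries a formal negative charge. So C8, S6 and O1 make a chain of three atoms, with C8 and O1 at its ends. The other molecule is an alkyne. C7 carries a methyl group, C5 carries the aldehyde group, and a triple bond joins the two.

Now the right side. The formal charges are gone. C8 is bonded to C5, and O1 is bonded to C7. Each new bond joins one end of the chain to one alkyne carbon. The ring runs C8, S6, O1, C7, C5, so it has five atoms. C8 keeps its two methyl groups, C7 its methyl group, C5 its aldehyde group.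

I list the changes. C8-C5 forms. O1-C7 forms. C8-S6 drops to a single bond. C5-C7 is drawn triple on the left and double on the right.

That leaves me with open questions. Where on the path does the transition state lie? How high is the barrier? Do the two new bonds change together or one after the other? In how many stages does it all happen?

I fix my scales now. Unless something else is named, an energy here is an electronic energy at B3LYP-D3(BJ)/def2-SVP in the gas phase, and a barrier is counted from the complex of the two partners. For the bonds, the bond orders are of Wiberg's kind, in the IAO basis and the charges are IAO charges.

I walk the path from the reactant end, and I go to the transition state. Where does it lie? The transition state comes at 32% of the stretch of the path in which the bonds change. I look at the two new bonds at that place. In the calculation, at 32% of the stretch of the path in which the bonds change the electronic energy at B3LYP-D3(BJ)/def2-SVP in the gas phase is 18.8 kcal/mol above the complex of the two partners, with C8-C5 at 2.62 Å (bond order 0.18), O1-C7 at 1.76 Å (0.52).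

How high is the climb? It comes out as a barrier in electronic energy above the complex of the two partners at B3LYP-D3(BJ)/def2-SVP in the gas phase that comes to 18.8 kcal/mol. Beside it stands a barrier in electronic energy above the complex of the two partners at ωB97M-V/def2-TZVP//B3LYP-D3(BJ)/def2-SVP in the gas phase that comes to 26.1 kcal/mol.

How far have the bond changes come at this place? Judged by how far the bond changes have come, the transition state is early. Which of the two new bonds has come further there? At the transition state, C8-C5 is less advanced than O1-C7.

I take each new bond on its own now, and ask where it is half changed. O1-C7 is half changed at 34% of the stretch of the path in which the bonds change. C8-C5 is half changed at 56% of that stretch.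

And the number of stages? Along the path the bonds change in one stage.

I walk on along the path and look at C8-C5 and O1-C7 once more. On the computed path, at 76% of the stretch of the path in which the bonds change the electronic energy at B3LYP-D3(BJ)/def2-SVP in the gas phase is 11.3 kcal/mol below the complex of the two partners, with C8-C5 at 1.88 Å (bond order 0.78), O1-C7 at 1.39 Å (1.01). The point at 76% of that stretch is not the path's end: its energy stands 44.0 kcal/mol above the minimum at the product end of the path. The calculation gives a -55.3 kcal/mol reaction energy in electronic energy between the minima at the two ends of the path at B3LYP-D3(BJ)/def2-SVP in the gas phase. The def2-SVP basis is too small for the bonds of oxidised sulfur. With the geometries unchanged, a better level, ωB97M-V/def2-TZVP, gives this step a reaction energy of -47.8 kcal/mol.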